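I start with what is drawn. The diene is `C=CC(=C)C`, with labels `C[C:8]([CH:2]=[CH2:9])=[CH2:3]`. Its four reacting carbons run C3, C8, C2, C9. C3 and C9 are methylene ends. C8 carries a methyl group; C2 carries only hydrogen. The other molecule is `CO/C=C/C#N`, with labels `CO/[CH:1]=[CH:7]/C#N`. Its double bond is C7-C1. C1 bears the methoxy group, C7 bears the cyano group, and the two groups are drawn trans across that bond.

Now the product, `CO[C@H:1]1[CH2:3][C:8](C)=[CH:2][CH2:9][C@@H:7]1C#N`. It is a ring of six carbons as drawn. I read off the changes. C9-C7 forms. C3-C1 forms. That makes two new bonds. C9-C2 drops to a single bond, and C8-C3 drops to a single bond. C7-C1 drops to a single bond as well. C2-C8 rises to a double bond. The methoxy carbon C1 ends up next to C3, the methylene end on the methyl-bearing side of the diene. The cyano carbon C7 ends up next to C9.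

At the saddle point the reacting atoms form a ring of six atoms, and its shape is endo. The saddle point and the minima on both sides were optimised at B3LYP-D3(BJ)/def2-SVP in the gas phase. Every other level is a single point on those structures.

What do I want to know? How high is the barrier at the geometry's own level? What does each other level do to it? I fix the convention: energies are given in electronic energy at B3LYP-D3(BJ)/def2-SVP in the gas phase, unless something else is named, and a barrier is counted from the separated molecules.

I take the shifts one level at a time, beginning with the basis sets. The calculation finds that going from B3LYP-D3(BJ)/def2-SVP to B3LYP-D3(BJ)/6-31G(d)//B3LYP-D3(BJ)/def2-SVP, in electronic energy in the gas phase, moves the barrier, counted from the separated molecules, by 0.5 kcal/mol, which counts as about the same. Next basis set: going from B3LYP-D3(BJ)/def2-SVP to B3LYP-D3(BJ)/def2-TZVP//B3LYP-D3(BJ)/def2-SVP, in electronic energy in the gas phase, raises the barrier, counted from the separated molecules, by 3.6 kcal/mol. Now the levels with another name in front. Here going from B3LYP-D3(BJ)/def2-SVP to PBE0-D3(BJ)/def2-SVP//B3LYP-D3(BJ)/def2-SVP, in electronic energy in the gas phase, lowers the barrier, counted from the separated molecules, by 2.1 kcal/mol. Then going from B3LYP-D3(BJ)/def2-SVP to ωB97X-D/6-311+G(d,p)//B3LYP-D3(BJ)/def2-SVP, in electronic energy in the gas phase, raises the barrier, counted from the separated molecules, by 5.6 kcal/mol. For the remaining level, going from B3LYP-D3(BJ)/def2-SVP to ωB97X-D/def2-TZVP//B3LYP-D3(BJ)/def2-SVP, in electronic energy in the gas phase, raises the barrier, counted from the separated molecules, by 7.2 kcal/mol.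

I have the shifts. Now I set down the barriers themselves, in the same order of levels: keeping the structures of the saddle point and of the minima on both sides as B3LYP-D3(BJ)/def2-SVP gave them, the barrier in electronic energy above the separated molecules in the gas phase is 21.3 kcal/mol at B3LYP-D3(BJ)/def2-SVP, 20.8 kcal/mol at B3LYP-D3(BJ)/6-31G(d), 24.9 kcal/mol at B3LYP-D3(BJ)/def2-TZVP, 19.2 kcal/mol at PBE0-D3(BJ)/def2-SVP, 26.9 kcal/mol at ωB97X-D/6-311+G(d,p) and 28.5 kcal/mol at ωB97X-D/def2-TZVP.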